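`[CH:1]#[N+:7][O-:8].C/[N:4]=[CH:3]/CC(F)(F)F>>C[N:4]1[CH:1]=[N:7][O:8][C@@H:3]1CC(F)(F)F`

`Cl[C:1]#[N+:7][O-:8].C/[N:4]=[CH:3]/CC(F)(F)F>>C[N:4]1[C:1](Cl)=[N:7][O:8][C@@H:3]1CC(F)(F)F`

One class holds both reactions shown: taken from left to right as drawn, either one is a 1,3-dipolar cycloaddition of a nitrile oxide to an imine.

The single change between the two structures stands on C1: the hydrogen member carries a hydrogen atom there, the chloro member a chlorine atom. On the left-hand side of each reaction stand two separate molecules: a nitrile oxide with the chain C1, N7, O8, and an imine whose N4 bears a methyl group and whose C3 bears a trifluoroethyl group. On the right-hand side of each stands one molecule, built on a ring of five atoms in the sequence C1, N7, O8, C3, N4. Two bonds are present on the right-hand side and absent on the left-hand side: C1-N4 forms, and O8-C3 forms. C1-N7, a triple bond on the left-hand side, is a double bond on the right-hand side, and N4-C3 drops to a single bond. The positive formal charge on N7 and the negative formal charge on O8 are gone. The changed group sits directly on C1, an atom whose bonds change, on both sides. On the left-hand side it stands at the carbon end of the nitrile oxide. On the right-hand side, N4 and N7 lie two bonds from the group, and O8 and C3 lie three bonds from it.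

The structures of reactants and products were optimised once, in the gas phase, and both media use them; either member's reaction energy is a difference between the separate, relaxed molecules of the two sides: right-hand side less left-hand side; reaction energies are ranked with their signs, the more negative being the lower, and not ranked at 1.0 kcal/mol or less apart; the level B3LYP-D3(BJ)/def2-SVP and electronic energy are common to the four reaction energies.

In the gas phase the hydrogen member shows a reaction energy of -40.8 kcal/mol, the chloro member one of -50.2 kcal/mol; the chloro member's reaction energy is the lower of the two, by 9.4 kcal/mol.

The hydrogen member's reaction energy in a conductor-like polarizable continuum model of acetonitrile amounts to -40.5 kcal/mol, the chloro member's to -49.9 kcal/mol; the difference comes to 9.4 kcal/mol, and the lower value belongs to the chloro member.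

Run the chloro member's reaction forwards and the hydrogen member's backwards, on paper: the energy of that exchange is the chloro member's reaction energy less the hydrogen member's.

Between the gas phase and the conductor-like model of acetonitrile the shifts in reaction energy are +0.3 kcal/mol for the hydrogen member, +0.3 kcal/mol for the chloro member: the difference stays at -9.4 kcal/mol, the same to the tenth.

For this class the count runs over 81 pairs, which draw on 67 reactions: the median shift of a reaction energy is 0.7 kcal/mol in size, the median change of a difference 0.7 kcal/mol; eight in ten differences change by 1.4 kcal/mol or less; 67 pairs can be ranked in the gas phase, and in the conductor-like model of acetonitrile the ranking is unchanged in 66, reversed in none and lost, as too close, in 1; this pair is one of the pairs counted for the class.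

In the case of one more pair from this class, take the difference as it stands in the gas phase and use that value in the conductor-like model of acetonitrile: eight pairs out of ten stay within 1.4 kcal/mol; the ranking is kept in 66 of 67 ranked pairs; here the difference is no steadier than a single reaction energy, whose median shift is 0.7 kcal/mol against 0.7 kcal/mol; the counts compare one setting with the other and give no verdict on the continuum model.

The rule holds exactly here: the difference is the same to the tenth at both settings; and the chloro member keeps the lower reaction energy from the gas phase to the conductor-like model of acetonitrile.

How often such an estimate holds was counted on some computed cases of the class; for further cases it may hold less often.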